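`CCC[C:2]#[N+:4][S-:8].CS[CH:5]=[CH2:7]>>CCC[C:2]1=[N:4][S:8][CH2:7][C@@H:5]1SC`

`CCC[C:2]#[N+:4][S-:8].CO[CH:5]=[CH2:7]>>CCC[C:2]1=[N:4][S:8][CH2:7][C@H:5]1OC`

As drawn, from left to right, either reaction is a 1,3-dipolar cycloaddition of a nitrile sulfide to an alkene.

Same in both: the nitrile sulfide, with a propyl chain on C2, C2 triple-bonded to N4, and S8 bonded to N4. N4 carries the formal plus charge and S8 the formal minus. Same too is the reacting double bond of the alkene, C5-C7: C7 is a bare methylene end, and C5 carries one hydrogen and one substituent. Two bonds form, C2-C5 and S8-C7, and no bond breaks outright. C2-N4 is triple in the reactant and double in the product; C5-C7 drops to a single bond.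

The one change is the substituent on C5. In the methylthio member the alkene is methyl vinyl sulfide, with the methylthio group bound to C5 through its sulfur; in the methoxy member it is methyl vinyl ether, with the methoxy group bound to C5 through its oxygen. The varied group sits directly on an atom that gains a bond, and it stays outside the new ring. Its sulfur is a separate atom from S8.

Each product holds a five-membered ring. The ring runs C2, N4, S8, C7, C5 and back to C2, with the propyl chain still on C2. C5 is now a stereocentre, holding the methylthio or methoxy group.

At 1.0 kcal/mol or less a gap counts as too close to call; each structure is the one optimised in the gas phase, with the solvent model added by a single-point calculation; the two barriers have the same kind of zero: the separated molecules; the kind of energy and the level stay the same throughout: electronic energy, at B3LYP-D3(BJ)/def2-SVP.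

The methylthio member comes to a barrier of 5.6 kcal/mol in the gas phase, the methoxy member to one of 7.9 kcal/mol; between the two lies a gap of 2.3 kcal/mol, the methylthio member being the lower.

In a conductor-like polarizable continuum model of acetonitrile the barrier is 9.8 kcal/mol for the methylthio member and 11.9 kcal/mol for the methoxy member; the methylthio member's is the lower by 2.1 kcal/mol.

The methylthio member's barrier moves by +4.2 kcal/mol from the gas phase to the conductor-like model of acetonitrile, the methoxy member's by +4.0 kcal/mol: the gap (the methoxy member's barrier less the methylthio member's) goes from +2.3 kcal/mol to +2.1 kcal/mol and so moves by 0.2 kcal/mol.

Over 522 counted pairs, made of 364 reactions of this class, the same change of medium moves a barrier by 2.9 kcal/mol in the median and a pair's gap by 0.6 kcal/mol, sizes without sign; eight of ten gaps move by 1.2 kcal/mol or less; 284 of the pairs have a gap that is called in the gas phase: in the conductor-like model of acetonitrile the order is kept in 235 of these, turned round in 1 and too close to call in 48; this pair is among those counted.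

As for a further pair of this class, what the gap is in the gas phase serves as the estimate in the conductor-like model of acetonitrile, and eight of ten stay within 1.2 kcal/mol of that; against a gap's 0.6 kcal/mol, a barrier's own median move is 2.9 kcal/mol: twice as much or more; none of these numbers says how accurate the continuum model is.

Here the gap moves by 0.2 kcal/mol, which is within the allowance of 1.2 kcal/mol; the pair's order holds: the methylthio member has the lower barrier in the gas phase and in the conductor-like model of acetonitrile.

How often such an estimate holds was counted on some computed cases of the class; for further cases it may hold less often.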